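`[H]/N=[C:2](\C)[CH2:3][NH:9][NH2:8]`

On the drawn reactant, C2 is an imine carbon: it bears a methyl group and a double bond to a nitrogen that carries one hydrogen, and its remaining neighbour is C3, a methylene carbon. The reaction as drawn is `[H]/N=[C:2](\C)[CH2:3][NH:9][NH2:8]>>[NH:9]=[CH2:3].[H]/N=[C:2](\C)[NH2:8]`.

The steps classed with this one are steps that start from one molecule, taken from a public data set and computed anew; they share one pattern of bonds with it: a carbon-nitrogen bond forms, a carbon-carbon bond breaks, a nitrogen-nitrogen bond breaks and a carbon-nitrogen single bond becomes a double bond. For the class it counts which bonds change and which of them share an atom, nothing else in the molecule; no member has more than 9 non-hydrogen atoms.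

What lies beyond C3? The methylene carbon is bonded to N9, which carries one hydrogen and is joined to N8, a terminal amino nitrogen. The two nitrogens make up a hydrazine unit, and N8 stands three bonds from C2 along the chain.

Which bonds change, and between which atoms? C2-N8 forms, C3-C2 breaks and N9-N8 breaks, while C3-N9 rises to a double bond. The amino nitrogen N8 passes from N9 to C2, and one molecule becomes two.

What shape do the reacting atoms take on the way? At the saddle point C2, C3, N9 and N8 form a ring of four atoms.

What is new in the products? One product is an amidine, with N8 as the amino group on C2. The other is methanimine, with C3 as a methylene end doubly bonded to N9, which bears one hydrogen.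

Geometries from B3LYP-D3(BJ)/def2-SVP; on them electronic energies in the gas phase, barriers from the minimum at the reactant end of the path.

This step's barrier is 71.0 kcal/mol at B3LYP/def2-SVP and 70.3 kcal/mol at B3LYP-D3(BJ)/def2-SVP: it moves by -0.7 kcal/mol. Of its class 57 steps are computed alike: for them that move has a median of -0.7 kcal/mol, and eight of ten lie between -1.4 kcal/mol and -0.1 kcal/mol: this step lies inside that span. Take the barrier at B3LYP/def2-SVP of a next step computed alike and add the median of its class; the barrier at B3LYP-D3(BJ)/def2-SVP should lie within 0.7 kcal/mol of that: of the steps counted, eight of ten or more bear that out. If nothing is added, this step's barrier at B3LYP/def2-SVP is 0.7 kcal/mol off the one at B3LYP-D3(BJ)/def2-SVP; once the median is added the distance is 0.0 kcal/mol (the sum: 70.3 kcal/mol): within the allowance. The 57 steps counted include this step.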